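`[H]/N=[C:9](\[N:8]=[C:7]=C)[O:5]C`

Two bonds carry this step: O5-C7 forms and C9-O5 breaks. The reaction is `[H]/N=[C:9](\[N:8]=[C:7]=C)[O:5]C>>C=[C:7]([N:8]=[C:9]=N)[O:5]C`. In the reactant `[H]/N=[C:9](\[N:8]=[C:7]=C)[O:5]C` the methoxy oxygen O5 is attached to C9, the carbon that also bears the imine nitrogen with its hydrogen. C9 is linked through N8 to C7, and C7 is the central carbon of a cumulated unit that ends in a methylene group. In the product `C=[C:7]([N:8]=[C:9]=N)[O:5]C` the methoxy group stands on C7, which keeps its double bond to the methylene carbon, while C9 has become the central carbon of a cumulated unit between N8 and the terminal nitrogen. As drawn, N8-C7 drops to a single bond and C9-N8 rises to a double bond. The methoxy group thus migrates from one carbon neighbour of N8 to the other, with N8 as the pivot between them. At the saddle point the reacting atoms O5, C7, N8 and C9 form a ring of four atoms.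

The structures pose the questions. How high is the barrier for passing the oxygen across this ring? What is the energy balance between two isomers that exchange one cumulated unit for another? And how much do both numbers move when the level of theory is changed while the geometries are kept? An energy convention is needed at this point: what follows is electronic energy at B3LYP-D3(BJ)/def2-SVP in the gas phase wherever nothing else is named, with each barrier counted from the minimum at the reactant end of the path. For the geometry's own level the calculation gives a barrier of 41.3 kcal/mol in electronic energy above the minimum at the reactant end of the path at B3LYP-D3(BJ)/def2-SVP in the gas phase. The balance between the two isomers appears as a reaction energy in electronic energy between the minima at the two ends of the path at B3LYP-D3(BJ)/def2-SVP in the gas phase that comes to -2.2 kcal/mol.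

The other levels enter as single points on these optimised geometries, beginning with the one whose name stands closest to that of the optimisation. Its result is a barrier of 42.2 kcal/mol in electronic energy above the minimum at the reactant end of the path at B3LYP/def2-SVP//B3LYP-D3(BJ)/def2-SVP in the gas phase, accompanied by a reaction energy in electronic energy between the minima at the two ends of the path at B3LYP/def2-SVP//B3LYP-D3(BJ)/def2-SVP in the gas phase that comes to -1.5 kcal/mol. In terms of the shift, going from B3LYP-D3(BJ)/def2-SVP to B3LYP/def2-SVP//B3LYP-D3(BJ)/def2-SVP, in electronic energy in the gas phase, moves the barrier, counted from the minimum at the reactant end of the path, by 0.8 kcal/mol, which counts as about the same. Next comes a level that differs in both parts of its name, with a barrier of 42.9 kcal/mol in electronic energy above the minimum at the reactant end of the path at M06-2X/def2-TZVP//B3LYP-D3(BJ)/def2-SVP in the gas phase and a reaction energy in electronic energy between the minima at the two ends of the path at M06-2X/def2-TZVP//B3LYP-D3(BJ)/def2-SVP in the gas phase that comes to -0.5 kcal/mol. Against the starting value, going from B3LYP-D3(BJ)/def2-SVP to M06-2X/def2-TZVP//B3LYP-D3(BJ)/def2-SVP, in electronic energy in the gas phase, raises the barrier, counted from the minimum at the reactant end of the path, by 1.5 kcal/mol. The remaining level yields a barrier of 40.8 kcal/mol in electronic energy above the minimum at the reactant end of the path at ωB97M-V/def2-TZVP//B3LYP-D3(BJ)/def2-SVP in the gas phase. Its energy balance is a reaction energy in electronic energy between the minima at the two ends of the path at ωB97M-V/def2-TZVP//B3LYP-D3(BJ)/def2-SVP in the gas phase that comes to 0.7 kcal/mol. For the barrier, going from B3LYP-D3(BJ)/def2-SVP to ωB97M-V/def2-TZVP//B3LYP-D3(BJ)/def2-SVP, in electronic energy in the gas phase, moves the barrier, counted from the minimum at the reactant end of the path, by 0.5 kcal/mol, which counts as about the same.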